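`N#C[C:6]#[N+:9][O-:1].C[C:8]1=[CH:5]CCC1=O>>C[C@@:8]12C(=O)CC[C@@H:5]1[C:6](C#N)=[N:9][O:1]2`

`N#C[C:6]#[N+:9][O-:1].N#C[C:8]1=[CH:5]CCC1=O>>N#C[C:6]1=[N:9][O:1][C@:8]2(C#N)C(=O)CC[C@H:5]12`

Read from left to right, both reactions drawn here are of one class: each is a 1,3-dipolar cycloaddition of a nitrile oxide to an alkene.

The single change between the two drawings stands on C8: the methyl member carries a methyl group there, and the cyano member carries a cyano group. The nitrile oxide is the same molecule in both reactions: a chain of O1, N9 and C6, with a triple bond between N9 and C6, a positive charge on N9, a negative charge on O1, and a cyano group of its own on C6. The alkene partner is a cyclopentenone, a ring of five carbons holding a ketone and two methylene groups. Its double bond joins C8 and C5; C8 stands next to the ketone carbon, and C5 carries one hydrogen. In both members C6-C5 forms and O1-C8 forms, and no bond breaks outright. C5-C8 drops to a single bond, and C6-N9 drops to a double bond. The changed group sits directly on a reacting atom: C8 gains the bond to O1 and keeps the group. Each product has two rings sharing C5-C8: the ketone ring and a new five-membered ring of C6, N9, O1, C8 and C5.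

The kind of energy and the level stay the same throughout: electronic energy, at B3LYP-D3(BJ)/def2-SVP; gaps of 1.0 kcal/mol or less are left uncalled; the geometries come from the gas phase for both media; the zero of both barriers is the separated molecules.

The barriers in the gas phase are 9.7 kcal/mol for the methyl member and 11.6 kcal/mol for the cyano member: the methyl member has the lower barrier, by 1.9 kcal/mol.

The methyl member comes to a barrier of 9.9 kcal/mol in a conductor-like polarizable continuum model of acetonitrile, the cyano member to one of 12.2 kcal/mol, a gap of 2.3 kcal/mol with the methyl member as the lower.

The barriers move by +0.2 kcal/mol for the methyl member and by +0.6 kcal/mol for the cyano member between the gas phase and the conductor-like model of acetonitrile; the cyano member's barrier less the methyl member's makes a gap of +1.9 kcal/mol before the change and of +2.3 kcal/mol after, a move of 0.4 kcal/mol.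

Taking the counted pairs of the class together, 781 pairs of 884 reactions, 1.6 kcal/mol is the median size of a barrier's move and 0.3 kcal/mol that of a gap's; eight of ten gaps move by 0.7 kcal/mol or less; among the 445 pairs with a called gap in the gas phase the order is the same in the conductor-like model of acetonitrile for 388, the other way round for 1 and too close to call for 56; this pair is among those counted.

With a further pair of the class in view, the gap in the gas phase carries over to the conductor-like model of acetonitrile as it is, within 0.7 kcal/mol in eight cases of ten; against a gap's 0.3 kcal/mol, a barrier's own median move is 1.6 kcal/mol: twice as much or more; what is counted is what the change of medium does to a pair's gap, not the error of the continuum model.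

Here the gap moves by 0.4 kcal/mol, which is within the allowance of 0.7 kcal/mol; the methyl member has the lower barrier in the gas phase and in the conductor-like model of acetonitrile alike: the order holds.

How often such an estimate holds was counted on some computed cases of the class; for further cases it may hold less often.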